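`C[C:7]([CH:2]=[CH2:6])=[CH2:4].O=C[C:3](Br)=[CH2:5]>>C[C:7]1=[CH:2][CH2:6][C@@:3](Br)(C=O)[CH2:5][CH2:4]1`

`CC(=O)O[C:7]([CH:2]=[CH2:6])=[CH2:4].O=C[C:3](Br)=[CH2:5]>>CC(=O)O[C:7]1=[CH:2][CH2:6][C@@:3](Br)(C=O)[CH2:5][CH2:4]1`

One class holds both reactions shown: taken from left to right as drawn, either one is a Diels-Alder reaction.

The single change between the two structures is the group on C7: a methyl group in the methyl member, and in the acetoxy member an acetoxy group, bound to C7 through its ester oxygen. The left-hand side of each reaction holds two separate molecules. One is a diene with the double bonds C7-C4 and C6-C2, joined by the single bond C2-C7; the other is an alkene with the double bond C3-C5, whose C3 carries bromine and a formyl group. The right-hand side holds one molecule, built on a ring of six carbon atoms: C7, C2, C6, C3, C5 and C4. This ring contains two bonds absent from the left-hand side, C6-C3 and C4-C5. In both reactions C7-C4, C6-C2 and C3-C5 each drops to a single bond, and C2-C7 rises to a double bond. The changed group thus sits on an atom whose bonds change. On the left-hand side, C7 is an inner carbon of the diene; on the right-hand side, it is a ring carbon of the new double bond, next to C4, one end of the new bond C4-C5. The other new bond, C6-C3, begins two bonds away from C7.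

A difference of 1.0 kcal/mol or less is too close to call; above that, the lower reaction energy is the more negative or less positive one; both reaction energies are defined alike: the difference between the separate, relaxed molecules of the two sides, with the left-hand side subtracted; gas phase and electronic energy are common to the four reaction energies; at neither level is a structure relaxed again: reactants and products stand as optimised at B3LYP-D3(BJ)/def2-SVP.

For the reaction energy at B3LYP-D3(BJ)/def2-SVP the calculation returns -49.7 kcal/mol for the methyl member and -49.8 kcal/mol for the acetoxy member; neither is named as the lower, since 0.1 kcal/mol is too close to call.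

The methyl member's reaction energy at B3LYP-D3(BJ)/def2-TZVP amounts to -41.9 kcal/mol, the acetoxy member's to -43.1 kcal/mol; the difference comes to 1.2 kcal/mol, and the lower value belongs to the acetoxy member.

On paper, the acetoxy member's reaction forwards and the methyl member's backwards add up to an exchange, whose energy is the acetoxy member's reaction energy less the methyl member's.

Between B3LYP-D3(BJ)/def2-SVP and B3LYP-D3(BJ)/def2-TZVP the shifts in reaction energy are +7.8 kcal/mol for the methyl member, +6.7 kcal/mol for the acetoxy member; the difference was -0.1 kcal/mol and becomes -1.2 kcal/mol: a change of 1.1 kcal/mol.

Within the class (3,580 counted pairs from 3,825 reactions), the median sizes are 7.7 kcal/mol for the shift of a reaction energy and 0.4 kcal/mol for the change of a difference; in eight pairs out of ten the change stays at 0.9 kcal/mol or less; of 2,304 pairs with a lower member at B3LYP-D3(BJ)/def2-SVP, that member is still the lower at B3LYP-D3(BJ)/def2-TZVP in 2,049, the other one in 27, and the call is too close in 228; the pairs counted for the class include this pair.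

On a further pair from this class, the difference at B3LYP-D3(BJ)/def2-SVP is kept as the estimate at B3LYP-D3(BJ)/def2-TZVP, with 0.9 kcal/mol either way covering eight cases out of ten; the ranking is kept in 2,049 of 2,304 ranked pairs; one reaction energy alone shifts by 7.7 kcal/mol in the median, at least double the 0.4 kcal/mol of a difference; the accuracy of either level is not what these counts test.

For this pair the rule is off by 1.1 kcal/mol, a miss outside the 0.9 kcal/mol that covers eight pairs in ten; and a ranking is possible at B3LYP-D3(BJ)/def2-TZVP (the acetoxy member lower) but not at B3LYP-D3(BJ)/def2-SVP.

How often such an estimate holds was counted on some computed cases of the class; for further cases it may hold less often.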